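Let us start with what stands on the board: the diene `CO/[CH:4]=[CH:9]/[CH:8]=[CH2:6]` and the dienophile `O=[N+]([O-])/[CH:5]=[CH:3]/C(F)(F)F`. On the diene, the methoxy group sits on C4, C9 and C8 carry nothing but hydrogen, and C6 is a bare methylene end. On the dienophile, the nitro group sits on C5, the trifluoromethyl group sits on C3, and a double bond joins these two carbons.

Each diene end can meet either dienophile carbon, and that gives us the fork. On the ortho paths, C6-C3 and C4-C5 form, and the methoxy and nitro groups land on neighbouring ring carbons, as in `CO[C@H:4]1[CH:9]=[CH:8][CH2:6][C@H:3](C(F)(F)F)[C@H:5]1[N+](=O)[O-]`. On the meta paths, C6-C5 and C4-C3 form, and the methoxy group lands beside the carbon bearing the trifluoromethyl group, as in `CO[C@H:4]1[CH:9]=[CH:8][CH2:6][C@@H:5]([N+](=O)[O-])[C@@H:3]1C(F)(F)F`. Either way two bonds form and a ring of six carbons closes. C8-C9 rises to a double bond, while C6-C8 and C9-C4 drop to single bonds, and C3-C5 drops to a single bond as well. Each pairing comes in two forms, and we name the four paths endo ortho, endo meta, exo meta and exo ortho.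

What would one say from the structures alone? One would expect the methoxy group to make the remote end C6 the most nucleophilic carbon of the diene. The forecaster reasoned that the nitro group would be the stronger acceptor and that C3, beta to it, would be the most electrophilic site. The forecaster expected that C6 meeting C3 would be the matched pairing, with C4 meeting C5 closing second. The forecaster reasoned that the meta pairing would be mismatched and that nothing would make up for the activation energy it should cost. The forecaster thought that the nitro group would interact with the developing diene pi system on an endo approach, and that the trifluoromethyl group would offer no such interaction. The forecaster expected that endo would beat exo within each pairing, and that regiochemistry would outweigh orientation. The forecaster expected that the barriers would rise from endo ortho to exo ortho to endo meta to exo meta.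

The setting, unless another is named: electronic energy, ωB97M-V/def2-TZVP//B3LYP-D3(BJ)/def2-SVP, the gas phase, with a barrier measured from the separated molecules. On the ordering of the four paths: the blind forecast that the barriers would rise in the order the endo ortho path, the exo ortho path, the endo meta path and the exo meta path holds as far as the calculation tells them apart: in rising order of the barrier in electronic energy above the separated molecules at ωB97M-V/def2-TZVP//B3LYP-D3(BJ)/def2-SVP in the gas phase: the endo ortho path, 8.1 kcal/mol, and the exo ortho path, 8.8 kcal/mol, about the same; the exo meta path, 12.7 kcal/mol, and the endo meta path, 12.8 kcal/mol, about the same.

Let us look at the ortho pair on its own. The barrier in electronic energy above the separated molecules at ωB97M-V/def2-TZVP//B3LYP-D3(BJ)/def2-SVP in the gas phase of the exo ortho path and that of the endo ortho path lie 0.7 kcal/mol apart, which counts as about the same. The endo ortho path and the exo ortho path lie too close to name a winner.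

Now we cross the fork to the meta pair. The barrier in electronic energy above the separated molecules at ωB97M-V/def2-TZVP//B3LYP-D3(BJ)/def2-SVP in the gas phase of the endo meta path lies 4.7 kcal/mol above that of the endo ortho path. The second meta path comes next: the barrier in electronic energy above the separated molecules at ωB97M-V/def2-TZVP//B3LYP-D3(BJ)/def2-SVP in the gas phase of the exo meta path lies 4.6 kcal/mol above that of the endo ortho path. Across the whole fork we read off a range of 4.7 kcal/mol between the lowest and the highest value of the barrier in electronic energy above the separated molecules at ωB97M-V/def2-TZVP//B3LYP-D3(BJ)/def2-SVP in the gas phase in the series.

What do the saddle points themselves look like? The bond orders are of Wiberg's kind, in the IAO basis, at B3LYP-D3(BJ)/def2-SVP. The transition state is early in all four paths. We take the paths one at a time and keep our eyes on the two new bonds of each.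

We begin with the endo ortho path. C6-C3 at the transition state of the endo ortho path, 2.09 Å, is shorter than C4-C5, 2.62 Å. In bond order, C6-C3 has covered 43% of the way to its product bond order at the transition state of the endo ortho path, and C4-C5 has covered 14% of the way to its product bond order. At the transition state of the endo ortho path, C4-C5 is less advanced than C6-C3.

Next we turn to the endo meta path, with the other pairing of atoms. C4-C3 at the transition state of the endo meta path, 2.37 Å, is longer than C6-C5, 2.14 Å. Here C6-C5 has covered 38% of the way to its product bond order at the transition state of the endo meta path, and C4-C3 has covered 29% of the way to its product bond order.

The exo meta path joins the same atoms. C4-C3 at the transition state of the exo meta path, 2.31 Å, is longer than C6-C5, 2.23 Å. On this path C6-C5 has covered 34% of the way to its product bond order at the transition state of the exo meta path, and C4-C3 has covered 30% of the way to its product bond order. C6-C5 and C4-C3 are about equally far along at the transition state of the exo meta path.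

Then comes the exo ortho path, where we are back on the ortho pairing. C4-C5 at the transition state of the exo ortho path, 2.77 Å, is longer than C6-C3, 2.09 Å. In the optimised structure C6-C3 has covered 41% of the way to its product bond order at the transition state of the exo ortho path, while C4-C5 has covered 11% of the way to its product bond order. C6-C3 is further along than C4-C5 at the transition state of the exo ortho path.

One question remains on the board, the energy of the whole reaction from the two molecules to the ring. In rising order of the reaction energy in electronic energy between the separate, relaxed molecules of the two sides at ωB97M-V/def2-TZVP//B3LYP-D3(BJ)/def2-SVP in the gas phase: the endo meta path, -48.8 kcal/mol; the endo ortho path, -47.4 kcal/mol, and the exo ortho path, -47.3 kcal/mol, and the exo meta path, -47.1 kcal/mol, about the same.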